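Bonds to make and break, read off `C[CH2:4][C@H:6](C=O)[N+:8](C)(C)[O-:9]>>C/[CH:4]=[CH:6]/C=O.C[N:8](C)[OH:9]`: H4-O9 forms, H4-C4 breaks, C6-N8 breaks, and C4-C6 rises to a double bond. The step drawn here, read from left to right, is a Cope elimination.

The reactant `C[CH2:4][C@H:6](C=O)[N+:8](C)(C)[O-:9]` is a single molecule, an amine oxide with a formyl group on the carbon that carries the nitrogen. N8 is formally positive and carries four substituents: two methyl groups, C6 and O9. O9 is formally negative and is bonded to N8 alone. C6 is the stereocentre as drawn, and it bears one hydrogen, the formyl group, N8 and C4. C4 is a methylene carbon: it bears H4, a second hydrogen, the terminal methyl group and C6. Along the drawn bonds the reacting atoms run H4, C4, C6, N8, O9, with H4 at one end of that chain and O9 at the other. The formyl group, the terminal methyl group and the two methyl groups on N8 appear in none of the listed bond changes. Two molecules come out of the step. In `C/[CH:4]=[CH:6]/C=O`, C4 and C6 share the new double bond, each bears one hydrogen, and the methyl group on C4 and the formyl group on C6 stand trans across that bond. In `C[N:8](C)[OH:9]`, N8 is neutral and bears its two methyl groups and O9, and O9 now bears the former H4.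

On geometries from B3LYP-D3(BJ)/def2-SVP throughout: electronic energies in the gas phase, with barriers from the reactant at its lowest located minimum. From M06-2X/def2-TZVP to ωB97M-V/def2-TZVP this step's barrier goes from 24.6 kcal/mol to 23.8 kcal/mol: by -0.8 kcal/mol. The 58 steps of its class computed alike show -0.7 kcal/mol in the median for that change, eight of ten between -1.0 kcal/mol and 0.0 kcal/mol: this step lies inside that span. In eight of ten or more of these steps the class's median, added to the barrier at M06-2X/def2-TZVP, gave the barrier at ωB97M-V/def2-TZVP to within 0.7 kcal/mol: on a next step of the class computed alike allow for that much. For this step too the sum came within the allowance: 23.9 kcal/mol, 0.1 kcal/mol from its barrier at ωB97M-V/def2-TZVP.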